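Begin with me at the reactant end of the path, before any bond has started to change. Write the whole step out with its labels, left side and right side: `CCC(=O)c1ccc(/[N:4]=[CH:9]/[C:8](C)=[N+:5]=[N-:1])cc1>>CCC(=O)c1ccc(-[n:4]2[cH:9][c:8](C)[n:5][n:1]2)cc1`. The step drawn here, read from left to right, is a ring closure of an alpha-diazoimine to a 1,2,3-triazole.

Now take the left side apart, atom by atom. What do you have at the reactant end? You have an open chain of five atoms attached to a benzene ring: N4, C9, C8, N5 and N1, in that sequence. N4 is the imine nitrogen, double-bonded to C9. C9 carries one hydrogen and a single bond to C8. C8 is the diazo carbon: it bears a methyl group and is double-bonded to N5, which is double-bonded in turn to N1. The formal charges sit on those two nitrogens, plus on N5 and minus on N1.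

What else sits on the reacting atoms? N4 carries the benzene ring, and para to N4 that ring carries a propanoyl group, a ketone with an ethyl group on its carbonyl carbon. C9 has its hydrogen, C8 has its methyl group, and N5 and N1 carry no substituent.

Which bond is new? Look at the two ends of the chain, N4 and N1. N4-N1 forms, and that one bond closes the ring. Nothing is drawn as breaking: the five chain atoms stay joined in the same sequence. What happens to the bonds between them? Write the right side with localised bonds, and N4-C9 and C8-N5 each drop to a single bond while C9-C8 gains double-bond character. N5 and N1 stay joined to each other.

What do you have at the product end? The right side is the triazole, a five-membered ring of three nitrogens in a row and two carbons, with no formal charge left on any atom. The groups you met on the left stand on the same atoms on the right: the benzene ring with its propanoyl group on N4, the hydrogen on C9, the methyl group on C8.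

At B3LYP-D3(BJ)/def2-SVP in the gas phase: electronic energies, counted from the minimum at the reactant end of the path; a bond's progress is the share made of its change in Wiberg bond order between the path's two ends. This step's barrier is 6.7 kcal/mol and its reaction energy -20.1 kcal/mol. The saddle point has N4-N1 at 2.29 Å (bond order 0.29). The 54 steps of its class, computed alike, have a median of 20% for how far the forming bond has come at the saddle point, and eight of ten lie between 16% and 23%; here it is 20%: this step lies inside that span. Cut in two at their median reaction energy, -22.4 kcal/mol, these steps part so: the more downhill half has its saddle points at a median of 19%, the other half at 21%: in this class the bonds have come less far at the saddle points of the more downhill steps; this step is of the less downhill half. Beside two other classes computed alike, from the most downhill on, each with its median reaction energy and the median of how far the bonds have come at its saddle points: a 1,3-dipolar cycloaddition of a nitrile oxide to an alkene, 1,461 steps: -34.6 kcal/mol, 26%; this step's class, 54 steps: -22.4 kcal/mol, 20%; a [2+2] cycloreversion of a beta-lactone to a ketene and a carbonyl compound, 143 steps: +25.4 kcal/mol, 62%. On a next step of this step's class allow for 4 points to either side of the class's median: eight of ten or more of its steps lie within that; less far the more downhill that next step is. At the more reliable ωB97M-V/def2-TZVP the median reaction energy for the 1,3-dipolar cycloaddition of a nitrile oxide to an alkene would be about -45 kcal/mol in place of -34.6 kcal/mol.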